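I need the bonds that change in `[C@H]1(O)CC2=C(C[C@H]1O)C[C@@H](C2)C[N:4]1CCCCC1.[CH2:1](C=C)[Br:3]>>[N+:4]1(CCCCC1)([CH2:1]C=C)C[C@@H]1CC2C[C@H](O)[C@@H](CC=2C1)O.[Br-:3]`. N4-C1 forms. C1-Br3 breaks. As drawn, the step is a substitution of halide by a tertiary amine. I read the two sides. N4 carries three carbons in the substrate and four in the product, where it bears a formal positive charge. C1 holds bromine in the allyl bromide and N4 in the product, and the bromine appears as the bromide anion. The two hydroxyl groups and the ring double bond of the substrate stand unchanged in the product.

One saddle point stands between the two sides. I ask three things. How high is it? In which kind of energy do I state that height? From which zero do I count it? I commit to one convention now: values are gas-phase electronic energy, counted from the separated molecules, except where stated. Coordinates and energies stem from a neural network potential named OrbMol v2.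

I take the bare number. In the calculation the step has a barrier of 18.2 kcal/mol, in electronic energy, above the separated molecules. I move to the next kind of energy that I hold, free energy. Its low modes are treated after Grimme. Each vibration's entropy is placed between that of a harmonic oscillator and that of a free rotor, the softer the vibration the closer to the rotor, while zero-point energy and enthalpy remain harmonic. Free energy (1 atm, 298 K, low modes after Grimme) instead of electronic energy raises the barrier from the isolated molecules by 15.0 kcal/mol. The computed step then shows a barrier of 33.2 kcal/mol, in free energy, above the separate molecules. The barrier rests on one starting conformer.

I turn to the zero. Where does the count begin: with the two molecules apart, or with the two partners held as one pair? I write both down. The step also has a barrier of 23.2 kcal/mol, in electronic energy, above the partners' complex. From the complex of both partners the electronic barrier is 5.0 kcal/mol higher than from the separated molecules. Free energy comes with this second zero too: the step has a barrier of 25.5 kcal/mol, in free energy, above the partners' complex. The potential imitates ωB97M-V in def2-TZVPD.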